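How much free energy does the substrate's carboxylate need to displace chloride from the chloroacetamide, and how long are the two changing bonds at the transition state?

The forecaster could see the structures, the two changing bonds, the level, the medium and what was asked, and it could see none of the numbers of the calculation. The reaction as drawn is `[C@H]12CC[C@H]([C@@H](C(=O)[O-:5])[C@@H]1C(=O)Nc1c(cccc1)CC)O2.[Cl:4][CH2:6]C(NC)=O>>c1cccc(NC(=O)[C@H]2[C@@H]([C@H]3CC[C@@H]2O3)C([O:5][CH2:6]C(=O)NC)=O)c1CC.[Cl-:4]`. The drawing shows a halide displacement at carbon by a carboxylate. In the reactants the substrate carries a carboxylate group with O5 on its oxygen-bridged ring frame, and the chloroacetamide carries the methylene carbon C6 between Cl4 and the amide carbonyl. In the products O5-C6 forms, C6-Cl4 breaks, and the two partners are joined as an ester beside a chloride ion.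

The forecaster pictured O5 coming in on C6 from the backside and expelling chloride in one step. The forecaster reasoned that the negative charge would move from a carboxylate to a chloride ion. It reasoned that chloride was the weaker base and that a carbon-oxygen bond was gained. The step should then be clearly exothermic. The forecaster concluded that O5-C6 would be long at the transition state and that C6-Cl4 would be stretched from its length in the reactant.

For the barrier, the forecaster reasoned that the carbonyl next to C6 would stabilise the five-coordinate carbon. It thought that ion-dipole attraction would offset the intrinsic barrier. The transition state should lie near the separated partners on electronic energy alone, perhaps slightly below them. The forecaster assumed that the neighbouring anilide hydrogen would temper the nucleophilicity of the carboxylate. Joining two molecules into one should cost free energy, and the forecaster concluded that this cost would give a positive barrier.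

The neural network potential OrbMol v2 produced both energies and geometries. Throughout, values are gas-phase free energy (298 K, 1 atm, Grimme's treatment of low modes), counted from the isolated molecules, if nothing else is said. The step comes out with a barrier of 21.7 kcal/mol. The blind guess of 11.0 kcal/mol for the barrier ended up 10.7 kcal/mol too low. The barrier rests on a single initial conformer.

Now the structure at the transition state. The charges and the Wiberg bond orders are those of GFN2-xTB. The atoms O5, C6 and Cl4 show an angle O5-C6-Cl4 of 174° at the transition state. Between the two partners, the substrate has given up charge at the saddle point, and the chloroacetamide has taken up charge at the transition state.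

Concerning C6-Cl4, the reactant has C6-Cl4 of length 1.80 Å at the start of the path. The saddle point shows a C6-Cl4 bond order of 0.47 at the transition state and a C6-Cl4 distance of 2.30 Å at the transition state. The forecast of 2.19 Å for C6-Cl4 was 0.11 Å too short.

For O5-C6, the product has an O5-C6 separation of 1.43 Å at the product end of the path. The saddle point carries an O5-C6 bond order of 0.36 in the transition state and an O5-C6 distance of 1.97 Å at the transition state. The forecast of 2.01 Å for O5-C6 lay 0.04 Å too long. The potential imitates ωB97M-V/def2-TZVPD.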